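Notes on the fork, reading the structures first. The nitrile oxide is `Fc1ccccc1[C:4]#[N+:7][O-:3]`: C4 carries the ortho-fluorophenyl ring and is triple-bonded to N7, and N7 carries O3, which has the formal negative charge. The alkyne is `C[C:9]#[CH:5]`: C9 carries the methyl group, C5 carries a hydrogen, and the two are joined by the triple bond. So each partner offers two reacting ends, and there are two ways to pair them.

Pairing one is the substituted carbon at carbon path, `Fc1ccccc1[C:4]#[N+:7][O-:3].C[C:9]#[CH:5]>>C[c:9]1[c:4](-c2ccccc2F)[n:7][o:3][cH:5]1`. Here C4-C9 forms and O3-C5 forms in the same step, giving `C[c:9]1[cH:5][o:3][n:7][c:4]1-c1ccccc1F`, with the methyl-bearing C9 bonded to the aryl-bearing C4. Pairing two is the substituted carbon at oxygen path, `Fc1ccccc1[C:4]#[N+:7][O-:3].C[C:9]#[CH:5]>>C[c:9]1[o:3][n:7][c:4](-c2ccccc2F)[cH:5]1`. Here C4-C5 forms and O3-C9 forms, giving `C[c:9]1[cH:5][c:4](-c2ccccc2F)[n:7][o:3]1`, with C9 bonded to O3. On both paths the reacting atoms form a ring of five atoms at the transition state.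

The forecaster reasoned that C4 would bond to the alkyne carbon with the largest donor lobe. It reasoned that a methyl group on C9 would push donor density toward C5. The forecaster argued that pairing C4 with C5 would match large lobe with large lobe. It thought that the small O3 would tolerate C9. The forecaster expected that placing C9 next to C4 would put aryl and methyl on adjacent atoms and mismatch the lobes. The forecaster judged that this would raise the barrier. The forecaster expected that the substituted carbon at oxygen path would have the lower barrier. It guessed at the size of the gap between the two barriers too.

Here the level is ωB97M-V/def2-TZVP//B3LYP-D3(BJ)/def2-SVP in the gas phase, energies are told in electronic energy and a barrier is measured from the separated molecules, save where something else is named. On the order of the two barriers, the blind forecast that the substituted carbon at oxygen path would have the lower barrier holds: the barrier in electronic energy above the separated molecules at ωB97M-V/def2-TZVP//B3LYP-D3(BJ)/def2-SVP in the gas phase on the substituted carbon at oxygen path, 14.8 kcal/mol, is lower than that on the substituted carbon at carbon path, 16.6 kcal/mol. The blind forecast of 2.5 kcal/mol for the gap by which the substituted carbon at oxygen path would lie below the other, both barriers taken in electronic energy above the separated molecules at ωB97M-V/def2-TZVP//B3LYP-D3(BJ)/def2-SVP in the gas phase, came out 0.7 kcal/mol too large, which counts as a hit.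

Now, how far have the new bonds come at each transition state? For this, bond orders are Wiberg bond orders in the IAO basis, at B3LYP-D3(BJ)/def2-SVP. Take the substituted carbon at carbon path: C4-C9 has covered 22% of the way to its product bond order at the transition state of the substituted carbon at carbon path, and O3-C5 has covered 19% of the way to its product bond order. At the transition state of the substituted carbon at carbon path, C4-C9 and O3-C5 are about equally far along. Next, the substituted carbon at oxygen path, where C4-C5 has covered 22% of the way to its product bond order at the transition state of the substituted carbon at oxygen path, and O3-C9 has covered 15% of the way to its product bond order.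

Setting the two paths side by side, the substituted carbon at oxygen path is favoured over the substituted carbon at carbon path, of the paths computed. Between the two barriers, the barrier in electronic energy above the separated molecules at ωB97M-V/def2-TZVP//B3LYP-D3(BJ)/def2-SVP in the gas phase of the substituted carbon at oxygen path lies 1.8 kcal/mol below that of the substituted carbon at carbon path.

What separates the two transition states? On the share of bond change, the mean share of their change in bond order that the two forming bonds have made at the transition state of the substituted carbon at carbon path, 20%, and that at the transition state of the substituted carbon at oxygen path, 19%, are about the same. On how evenly the two new bonds are made, the synchronicity at the transition state of the substituted carbon at carbon path, 0.94, is larger than that at the transition state of the substituted carbon at oxygen path, 0.81. As for the position along the path, the transition state is early in both paths. Over on the product side, the reaction energy in electronic energy between the separate, relaxed molecules of the two sides at ωB97M-V/def2-TZVP//B3LYP-D3(BJ)/def2-SVP in the gas phase on the substituted carbon at carbon path, -82.1 kcal/mol, is higher than that on the substituted carbon at oxygen path, -86.1 kcal/mol. Finally, a second pair of barriers: the barrier in electronic energy above the separated molecules at B3LYP-D3(BJ)/def2-SVP in the gas phase on the substituted carbon at oxygen path, 10.9 kcal/mol, is lower than that on the substituted carbon at carbon path, 12.4 kcal/mol.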